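`[CH:8]#[N+:6][CH2-:2].COC(=O)O[C:9]1=[CH:7]CCCC1`

How high is the barrier for this cycloaddition when the group on C9 changes, and what else changes from member to member?

Let us begin with the drawing of the methoxycarbonyloxy member: `[CH:8]#[N+:6][CH2-:2].COC(=O)O[C:9]1=[CH:7]CCCC1>>COC(=O)O[C@@:9]12CCCC[C@@H:7]1[CH2:2][N:6]=[CH:8]2`. On the left stands the dipole `[CH:8]#[N+:6][CH2-:2]`, the same partner in all four members. Its carbon C8 carries one hydrogen and a triple bond to N6, which bears the formal positive charge, and C2 is a methylene end with the formal negative charge. The other partner is a cyclohexene. C7 is a ring carbon with one hydrogen, joined by the double bond to C9, and C9 bears the group that varies. Two bonds form in this step, C8-C9 and C2-C7, while C9-C7 drops to a single bond and N6-C8 drops from a triple to a double bond. The product holds a new five-membered ring fused to the six-membered ring.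

So the change sits directly on one of the two alkene carbons, and C7 keeps its hydrogen in every member. The four alkenes are `COC(=O)O[C:9]1=[CH:7]CCCC1`, `FC(F)(F)[C:9]1=[CH:7]CCCC1`, `CC[C:9]1=[CH:7]CCCC1` and `[CH:7]1=[C:9](C2CC2)CCCC1`. In the methoxycarbonyloxy member C9 is bonded to an oxygen, and that oxygen is bonded to a carbonyl carbon that bears a methoxy group. In the other three C9 is bonded to carbon: the carbon of the trifluoromethyl group with its three fluorines, the methylene of the ethyl group, or a ring carbon of the three-membered cyclopropyl group. The members thus fall into one with oxygen on C9 and three with carbon on C9.

A forecaster who saw only these structures would rank the barriers by what each group does to the double bond. The forecaster reasoned that the dipole would donate from its filled orbital into the empty orbital of the alkene. The forecaster judged that withdrawing electron density from the double bond would speed the addition, and that alkyl-type donation would retard it. The forecaster expected that the trifluoromethyl group would make the double bond the poorest in electrons and give the lowest barrier. It reasoned that the lone pair on the oxygen of the methoxycarbonyloxy group would be tied up by the carbonyl, and that this member would come second. The forecaster thought that the cyclopropyl group would donate by conjugation and offer a low-lying acceptor orbital as well, and that this member would come third. The forecaster argued that the ethyl group would be a plain donor and would give the highest barrier of the four.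

Before any number comes a convention: what follows is electronic energy at ωB97M-V/def2-TZVP on geometries from B3LYP-D3(BJ)/def2-SVP in the gas phase, with each barrier counted from the separated molecules, wherever nothing else is named. Now the barriers. The blind forecast that the barriers would rise in the order the trifluoromethyl member, the methoxycarbonyloxy member, the cyclopropyl member and the ethyl member holds: in rising order of the barrier in electronic energy above the separated molecules at ωB97M-V/def2-TZVP//B3LYP-D3(BJ)/def2-SVP in the gas phase: the trifluoromethyl member, 8.6 kcal/mol; the methoxycarbonyloxy member, 10.7 kcal/mol; the cyclopropyl member, 12.1 kcal/mol; the ethyl member, 14.0 kcal/mol. That gives a range of 5.4 kcal/mol between the lowest and the highest value of the barrier in electronic energy above the separated molecules at ωB97M-V/def2-TZVP//B3LYP-D3(BJ)/def2-SVP in the gas phase in the series.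

Next, the geometry at the saddle point, one quantity at a time. How long is the bond forming on C9? In rising order of the length of C8-C9 at the transition state: the cyclopropyl member, 2.35 Å, and the trifluoromethyl member, 2.36 Å, and the methoxycarbonyloxy member, 2.37 Å, about the same; the ethyl member, 2.43 Å. At the methylene end, the optimised structures have a C2-C7 distance of 2.47 Å at the transition state of the methoxycarbonyloxy member and a C2-C7 distance of 2.45 Å at the transition state of the trifluoromethyl member. The two remaining members have a C2-C7 distance of 2.45 Å at the transition state of the ethyl member and a C2-C7 distance of 2.44 Å at the transition state of the cyclopropyl member.

Now to bond orders: the bond orders are of Wiberg's kind, in the IAO basis, at B3LYP-D3(BJ)/def2-SVP. How far have the new bonds come at the saddle point? The transition state is early in all four members. C8-C9 stands at 25% of its change in bond order at the transition state of the trifluoromethyl member, and C2-C7 stands at 27% of its change in bond order. C8-C9 stands at 24% of its change in bond order at the transition state of the ethyl member, and C2-C7 stands at 25% of its change in bond order. At the transition state of the methoxycarbonyloxy member, C2-C7 and C8-C9 are about equally far along, and at the transition state of the cyclopropyl member, C2-C7 and C8-C9 are about equally far along.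

Last comes the energy of the whole reaction. The calculation gives a reaction energy of -75.4 kcal/mol in electronic energy between the separate, relaxed molecules of the two sides at ωB97M-V/def2-TZVP//B3LYP-D3(BJ)/def2-SVP in the gas phase for the methoxycarbonyloxy member. Beside it stands a reaction energy of -73.8 kcal/mol in electronic energy between the separate, relaxed molecules of the two sides at ωB97M-V/def2-TZVP//B3LYP-D3(BJ)/def2-SVP in the gas phase for the trifluoromethyl member. Next comes a reaction energy of -72.2 kcal/mol in electronic energy between the separate, relaxed molecules of the two sides at ωB97M-V/def2-TZVP//B3LYP-D3(BJ)/def2-SVP in the gas phase for the ethyl member. The fourth value is a reaction energy of -72.8 kcal/mol in electronic energy between the separate, relaxed molecules of the two sides at ωB97M-V/def2-TZVP//B3LYP-D3(BJ)/def2-SVP in the gas phase for the cyclopropyl member. Does the reaction energy go along with the barrier here?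

Among the four members, in three of the four pairs that differ in both, the lower barrier in electronic energy above the separated molecules at ωB97M-V/def2-TZVP//B3LYP-D3(BJ)/def2-SVP in the gas phase goes with the lower reaction energy between the separate, relaxed molecules of the two sides, in the other one with the higher; in two further pairs the barrier differs though the reaction energy does not.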